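What happens to the bonds of this ring, and what margin do I keep on the barrier of a further step of its class? Start with the drawing, and with the groups that sit on the reacting atoms: `COc1cccc(-[c:6]2[n:5][n:9](C)[c:1](=O)[o:8]2)c1>>COc1cccc([C:6]#[N+:5][N-:9]C)c1.O=[C:1]=[O:8]`. The step drawn here, read from left to right, is a loss of carbon dioxide from a 1,3,4-oxadiazol-2(3H)-one to a nitrile imine.

Take the reactant `COc1cccc(-[c:6]2[n:5][n:9](C)[c:1](=O)[o:8]2)c1` atom by atom. It holds a five-membered ring of C6, N5, N9, C1 and O8. C6 carries a phenyl ring, and that phenyl ring has a methoxy group meta to C6. N5 bears no group of its own: its two ring neighbours are C6 and N9. N9 carries a methyl group. C1 carries a carbonyl oxygen outside the ring, and its ring neighbours are N9 and O8. O8 links C1 to C6.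

Two bonds break in the drawing, C6-O8 and N9-C1. Cutting them sets free the unit made of C1, O8 and the carbonyl oxygen, and that unit is `O=[C:1]=[O:8]`. C1-O8 rises to a double bond. In that molecule C1 stands between two double bonds to oxygen. What remains is the nitrile imine `C[N-:9][N+:5]#[C:6]c1cccc(OC)c1`. There C6 stands in a triple bond to N5, drawn as a double bond in the ring. N5 carries a formal positive charge and N9 a formal negative one.

Every structure stays as optimised in the gas phase; a solvent model changes the energy alone; all barriers rest on electronic energies from B3LYP-D3(BJ)/def2-SVP; a barrier is counted from the reactant at its lowest located minimum. This step's barrier is 50.4 kcal/mol in a conductor-like polarizable continuum model of acetonitrile and 51.2 kcal/mol in the SMD (solvation model based on density) continuum model of acetonitrile; the shift with the change of model is +0.8 kcal/mol. Across the 111 steps counted in this class, the shift of the barrier has +0.5 kcal/mol as its median and +0.2 kcal/mol to +0.8 kcal/mol as the span of eight in ten; this step, itself counted, lies at the upper edge of that span. Where a further step of this class comes in, add 0.5 kcal/mol to the value in the conductor-like model of acetonitrile, and the result estimates that step's barrier in the SMD model of acetonitrile, plus or minus 0.3 kcal/mol (so far does the span reach from its median); the margin speaks of the shift alone and leaves open whether either model is right; with 0.3 kcal/mol of margin on 0.5 kcal/mol, eight cases of ten share the sign of the shift, while its size runs from +0.2 kcal/mol to +0.8 kcal/mol. On the present step 50.4 kcal/mol plus 0.5 kcal/mol comes out at 50.9 kcal/mol, and the calculation in the SMD model of acetonitrile has 51.2 kcal/mol, so that 0.3 kcal/mol lies between the two, inside the margin; had nothing been added, 0.8 kcal/mol would lie between the two.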